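`C/[CH:2]=[N+:4](/C)[O-:9].C/[CH:5]=[CH:1]/C(F)(F)F`

Let us start with what is on the board. In the left-hand molecule, C2 carries a methyl group and one hydrogen, and N4 carries a methyl group and O9, with the positive formal charge on N4 and the negative one on O9. In the alkene, C5 carries a methyl group and C1 carries a trifluoromethyl group. Here is the whole step: `C/[CH:2]=[N+:4](/C)[O-:9].C/[CH:5]=[CH:1]/C(F)(F)F>>C[C@@H:2]1[N:4](C)[O:9][C@@H:5](C)[C@@H:1]1C(F)(F)F`. The step drawn here, read from left to right, is a 1,3-dipolar cycloaddition of a nitrone to an alkene. Reading across, C2-C1 forms and O9-C5 forms, while C2-N4 drops to a single bond and C1-C5 drops to a single bond. C2, N4, O9, C5 and C1 end up in a ring of five atoms. The transition state we are looking at is the endo one. Endo and exo go by the alkene's methyl group here, and not by its trifluoromethyl group.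

How high is that saddle point? And when we say "the barrier", which number do we mean: in which kind of energy, and counted from which starting point? We need a convention before we write anything down: here the level is ωB97M-V/def2-TZVP//B3LYP-D3(BJ)/def2-SVP in the gas phase, energies are told in electronic energy and a barrier is measured from the separated molecules, save where something else is named. On that footing, the saddle point carries a 15.0 kcal/mol barrier in electronic energy above the separated molecules at ωB97M-V/def2-TZVP//B3LYP-D3(BJ)/def2-SVP in the gas phase.

Now we walk through the kinds of energy, one at a time. Zero-point energy comes in next, and the step then has a 16.8 kcal/mol barrier in electronic energy with zero-point energy above the separated molecules at ωB97M-V/def2-TZVP//B3LYP-D3(BJ)/def2-SVP in the gas phase. For enthalpy, we write down a 15.9 kcal/mol barrier in enthalpy above the separated molecules at ωB97M-V/def2-TZVP//B3LYP-D3(BJ)/def2-SVP in the gas phase. For free energy, the calculation has a 30.9 kcal/mol barrier in free energy (harmonic, 1 atm) above the separated molecules at ωB97M-V/def2-TZVP//B3LYP-D3(BJ)/def2-SVP in the gas phase.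

Next come the soft vibrations. The treatment of low modes after Grimme gives each vibration an entropy between that of a harmonic oscillator and that of a free rotor, the softer the vibration the closer to the rotor, while zero-point energy and enthalpy stay harmonic. With that treatment, we write down a 31.1 kcal/mol barrier in free energy (low modes after Grimme, 1 atm) above the separated molecules at ωB97M-V/def2-TZVP//B3LYP-D3(BJ)/def2-SVP in the gas phase. Then we change the standard state, and the harmonic treatment gives a 29.0 kcal/mol barrier in free energy (harmonic, 1 M) above the separated molecules at ωB97M-V/def2-TZVP//B3LYP-D3(BJ)/def2-SVP in the gas phase. The low-mode treatment at that same standard state gives a 29.2 kcal/mol barrier in free energy (low modes after Grimme, 1 M) above the separated molecules at ωB97M-V/def2-TZVP//B3LYP-D3(BJ)/def2-SVP in the gas phase.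

Every barrier up to now starts from the separated molecules. The two partners also form a complex, and that minimum is a second place to start. From it we get a 22.4 kcal/mol barrier in electronic energy above the complex of the two partners at ωB97M-V/def2-TZVP//B3LYP-D3(BJ)/def2-SVP in the gas phase. On the free-energy side, the same minimum gives a 25.5 kcal/mol barrier in free energy (low modes after Grimme, 1 M) above the complex of the two partners at ωB97M-V/def2-TZVP//B3LYP-D3(BJ)/def2-SVP in the gas phase.

How far apart do these two starting points lie? Counted from the complex of the two partners the barrier in electronic energy at B3LYP-D3(BJ)/def2-SVP in the gas phase is 10.3 kcal/mol higher than counted from the separated molecules. One caution: in a basis of this size each partner borrows the other's basis functions once the two are close, which lowers the complex and the transition state by a few kcal/mol against the separated molecules (basis-set superposition).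

Where does the step lead? The path has a reaction energy that comes to -24.3 kcal/mol in electronic energy between the minima at the two ends of the path at ωB97M-V/def2-TZVP//B3LYP-D3(BJ)/def2-SVP in the gas phase. It also has a reaction energy that comes to -19.2 kcal/mol in electronic energy between the minima at the two ends of the path at B3LYP-D3(BJ)/def2-SVP in the gas phase.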